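Notes to self on the allyl aryl ether `[CH2:10]=[CH:4][CH2:2][O:8][c:5]1ccc[c:7](N(C)C)[cH:1]1` going to the dienone `C=CC[C@@H]1C(=O)C=CC=C1N(C)C`.

The forecaster thought at once of a shift around six atoms, with the allyl carbons lying over the carbon-oxygen part of the ring. The bookkeeping can be read off the drawings. O8-C2 breaks. C1-C10 forms. C5-O8 rises to a double bond and becomes the carbonyl group of the product. Inside the allyl piece the double bond moves over to C2-C4. C1 lies between C5, which carries the oxygen, and C7, which carries the dimethylamino group, and it keeps its hydrogen in the product. The full labelled reaction, for later reference, is `CN(C)[c:7]1ccc[c:5]([O:8][CH2:2][CH:4]=[CH2:10])[cH:1]1>>CN(C)[C:7]1=CC=C[C:5](=[O:8])[C@H:1]1[CH2:10][CH:4]=[CH2:2]`.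

On the barrier, the forecaster reasoned that the main cost would be the loss of the ring's cyclic conjugation. It thought that the new carbonyl group would pay back only a part of that cost. The forecaster argued that the amino group should push electron density into the ring, and that C1 should therefore be a better nucleophile toward the allyl end. From this it expected a barrier somewhat below that of an ether without the amino group.

On the geometry, the forecaster reasoned that the breaking should run ahead of the making, since it judged the carbon-oxygen bond to be the weaker of the two. It also thought that the ring would resist pyramidalization at C1. The forecaster concluded that the breaking bond should be the shorter of the two partial bonds at the saddle point, and that the forming bond should be somewhat longer. With the ring's conjugation assumed to be mostly intact and the new bond still long, the forecaster expected an early transition state.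

Now the calculation. The saddle point is a chair, with six of the labelled atoms in the ring and C7 outside it, and it has a single imaginary frequency of 414i cm-1. For the new carbon-carbon bond the optimised structure has C1-C10 at 2.20 Å at the transition state. The forecast of 2.20 Å for C1-C10 came out exactly right, which counts as a hit. For scale, the finished bond comes out with C1-C10 at 1.57 Å at the product end of the path. The ether bond starts with O8-C2 at 1.42 Å at the reactant end of the path, and the saddle point shows O8-C2 at 2.05 Å at the transition state. On that distance, the forecast of 2.02 Å for O8-C2 came out 0.03 Å too short, which counts as a hit.

Next question: how high is the climb? A note on conventions: what follows is free energy (harmonic, 1 atm) at B3LYP-D3(BJ)/def2-TZVP on geometries from B3LYP-D3(BJ)/def2-SVP in the gas phase wherever nothing else is named, with each barrier counted from the reactant at its lowest located minimum. Computed for this step is a barrier of 30.5 kcal/mol in free energy (harmonic, 1 atm) above the reactant at its lowest located minimum at B3LYP-D3(BJ)/def2-TZVP//B3LYP-D3(BJ)/def2-SVP in the gas phase. The blind forecast of 31.0 kcal/mol for the barrier in free energy (harmonic, 1 atm) above the reactant at its lowest located minimum at B3LYP-D3(BJ)/def2-TZVP//B3LYP-D3(BJ)/def2-SVP in the gas phase came out 0.5 kcal/mol too high, which counts as a hit. The dienone side is reached with a reaction energy in free energy (harmonic, 1 atm) between the separate, relaxed molecules of the two sides at B3LYP-D3(BJ)/def2-TZVP//B3LYP-D3(BJ)/def2-SVP in the gas phase that comes to 3.4 kcal/mol.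

Last question: where on the way does the saddle point stand? A word on definitions, to be kept in mind below: the bond orders are of Wiberg's kind, in the IAO basis and the charges are IAO charges, at B3LYP-D3(BJ)/def2-SVP. The two partial bonds carry a bond order of 0.37 for C1-C10 at the transition state and a bond order of 0.34 for O8-C2. Turned into progress, C1-C10 has covered 40% of the way to its product bond order, while O8-C2 has covered 64% of the way to its product bond order. The calculation also states that on average the two forming and breaking bonds stand at 52% of their change in bond order. As to the position of the saddle point, the blind forecast that the transition state would be early does not hold: the transition state is central.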